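For the step `[N-:1]=[N+:9]=[O:7].C[C:5]#[C:8]c1ccc(Cl)cc1>>C[c:5]1[n:1][n:9][o:7][c:8]1-c1ccc(Cl)cc1`, how high is the barrier, how long are the two forming bonds at the transition state, and where along the path does that transition state stand?

The forecaster could see the structures and the bonds that change, and it could see no number from the calculation. As drawn, from left to right, this step is a 1,3-dipolar cycloaddition of nitrous oxide to an alkyne. Partner A is `[N-:1]=[N+:9]=[O:7]`, which bears N1, O7 and N9, and partner B is `C[C:5]#[C:8]c1ccc(Cl)cc1`, which bears C5 and C8. The drawings alone show a chain of three atoms in partner A, with N9 in the middle, N1 at one end and O7 at the other. Partner B has a carbon-carbon triple bond between C5 and C8. C5 carries a methyl group and C8 carries a para-chlorophenyl ring. O7-C8 forms and N1-C5 forms. The product is drawn with a five-membered ring whose atoms run C5, N1, N9, O7 and C8.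

From these drawings the forecaster reasoned that partner A was a poor dipole. The forecaster thought it so stable that it would resist leaving its linear geometry and bending toward the triple bond. The forecaster assumed that both partners would have to distort before the new bonds could develop, and that this cost would weigh heavily on the barrier. The forecaster reasoned that N1 was the nucleophilic terminus (probably a mistake, as the nucleophilic end of nitrous oxide is the oxygen) and that O7 was the weakly bonding end. It reasoned that N1 would attack C5 and that O7 would then complete the ring at C8. The forecaster expected the para-chlorophenyl ring to take up the electron deficiency developing at C8. The forecaster concluded that carbon-nitrogen bond formation would run ahead of carbon-oxygen bond formation, and that N1-C5 would therefore be clearly the shorter of the two forming bonds at the transition state. The forecaster judged that the overall driving force would be limited. It reasoned that the transition state should be central, with both forming bonds still extended yet already engaged.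

The calculation locates a saddle point with a single imaginary frequency of 466i cm-1, and the path has a single stage. In that mode O7-C8 makes up 34% of the stretching of the two forming bonds in the imaginary mode, and N1-C5 makes up 66% of the stretching of the two forming bonds in the imaginary mode. Turning to the geometry of the saddle point, the nitrogen end of the new ring has an N1-C5 distance of 2.01 Å at the transition state. The forecast of 2.05 Å for N1-C5 turned out 0.04 Å too long, which counts as a hit. The oxygen end shows an O7-C8 distance of 2.21 Å. The forecast of 2.25 Å for O7-C8 turned out 0.04 Å too long, which counts as a hit. The product has an O7-C8 distance of 1.34 Å at the product end of the path and an N1-C5 distance of 1.38 Å.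

How far have the bonds come at the saddle point? By bond order is meant the Wiberg bond order in the IAO basis, by charge the IAO charge, at B3LYP-D3(BJ)/def2-SVP. The two new contacts carry an O7-C8 bond order of 0.25 at the transition state and an N1-C5 bond order of 0.38. Inside the partners the calculation has an O7-N9 bond order of 1.43, an N9-N1 bond order of 2.11 and a C8-C5 bond order of 2.36. O7-C8 has made 22% of its change in bond order, and N1-C5 has made 30% of its change in bond order. On average the two forming bonds stand at 26% of their change in bond order. The blind forecast that the transition state would be central does not hold: the transition state is early.

Next comes the electron flow between the two molecules. Partner B has given up 0.12 e of charge at the transition state, and partner A has taken up 0.12 e of charge at the transition state. The frontier orbitals of partner A are the HOMO of partner A at -9.4 eV at B3LYP-D3(BJ)/def2-SVP and the LUMO of partner A at -0.5 eV at B3LYP-D3(BJ)/def2-SVP. Those of partner B are the HOMO of partner B at -6.2 eV at B3LYP-D3(BJ)/def2-SVP and the LUMO of partner B at -1.1 eV at B3LYP-D3(BJ)/def2-SVP. Setting these orbitals against each other, the gap from the HOMO of partner B to the LUMO of partner A at B3LYP-D3(BJ)/def2-SVP, 5.7 eV, is smaller than the gap from the HOMO of partner A to the LUMO of partner B at B3LYP-D3(BJ)/def2-SVP, 8.3 eV.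

The question of height comes last, and energies are given in electronic energy at ωB97M-V/def2-TZVP//B3LYP-D3(BJ)/def2-SVP in the gas phase and a barrier is counted from the complex of the two partners, unless something else is named. Across the step the calculation has a reaction energy of -41.6 kcal/mol in electronic energy between the minima at the two ends of the path at ωB97M-V/def2-TZVP//B3LYP-D3(BJ)/def2-SVP in the gas phase. At this level the step is more downhill than the forecast of a limited driving force suggested. On the cost of reaching the saddle point, the electronic distortion energy of partner A at B3LYP-D3(BJ)/def2-SVP in the gas phase, 29.9 kcal/mol, is larger than that of partner B, 11.8 kcal/mol. The 29.9 kcal/mol of electronic energy to distort partner A, the 11.8 kcal/mol of electronic energy to distort partner B and the electronic interaction energy of -17.1 kcal/mol between them add up to the barrier of 24.6 kcal/mol in electronic energy above the separated molecules at B3LYP-D3(BJ)/def2-SVP in the gas phase. The height asked for comes out as a 32.9 kcal/mol barrier in electronic energy above the complex of the two partners at ωB97M-V/def2-TZVP//B3LYP-D3(BJ)/def2-SVP in the gas phase. The blind forecast of 32.0 kcal/mol for the barrier in electronic energy above the complex of the two partners at ωB97M-V/def2-TZVP//B3LYP-D3(BJ)/def2-SVP in the gas phase turned out 0.9 kcal/mol too low, which counts as a hit.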